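Let us put the step on the board: `COc1cccc(/[CH:1]=[CH:5]/[CH2:3][B:4](Cl)Cl)c1>>COc1cccc([C@@H:1]([CH:5]=[CH2:3])[B:4](Cl)Cl)c1`. Two bonds are drawn as changing at boron: B4-C3 breaks and B4-C1 forms. Boron, carrying its two chlorines, starts on the methylene carbon C3 and ends on C1, the carbon that bears the methoxy-substituted ring. C5 stands between those two carbons, and the double bond moves along the chain: C3-C5 gains double-bond character, and C5-C1 drops to a single bond. The step drawn here, read from left to right, is a 1,3-borotropic shift of an allylboron compound. In the product as drawn, C1 holds four different groups: a hydrogen, the ring, boron and the vinyl group.

What do we want to know about this step? How high is the saddle point that separates these two structures? What becomes of that height when we keep the geometries and change the method for the energy? What becomes of it when we surround the structures with a continuum? And where does the step leave us, measured from its start?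

We need one convention on the board ahead of any number: unless something else is named, barriers are counted from the reactant at its lowest located minimum and given in electronic energy, in the gas phase, at ωB97M-V/def2-TZVP//B3LYP-D3(BJ)/def2-SVP. With that agreed, the calculation gives a barrier of 22.0 kcal/mol at ωB97M-V/def2-TZVP//B3LYP-D3(BJ)/def2-SVP in the gas phase, in electronic energy, above the reactant at its lowest located minimum.

Now we hold the structures still and swap only the method for the energy. Level after level on the same structures (the saddle point and the minima on both sides, from B3LYP-D3(BJ)/def2-SVP), the barrier in electronic energy above the reactant at its lowest located minimum in the gas phase reads 25.6 kcal/mol at B3LYP-D3(BJ)/def2-SVP, 28.2 kcal/mol at B3LYP/6-31G(d), 27.2 kcal/mol at B3LYP-D3(BJ)/def2-TZVP and 22.0 kcal/mol at ωB97M-V/def2-TZVP. Next we write the differences beside those entries, taking the level of the geometries as our reference. For the first of the two differences, set against B3LYP-D3(BJ)/def2-SVP, B3LYP/6-31G(d)//B3LYP-D3(BJ)/def2-SVP raises the barrier, counted from the reactant at its lowest located minimum, by 2.6 kcal/mol; both barriers are in electronic energy in the gas phase. For the second, set against B3LYP-D3(BJ)/def2-SVP, B3LYP-D3(BJ)/def2-TZVP//B3LYP-D3(BJ)/def2-SVP raises the barrier, counted from the reactant at its lowest located minimum, by 1.6 kcal/mol; both barriers are in electronic energy in the gas phase.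

Last, the barrier, counted from the reactant at its lowest located minimum, falls by 2.6 kcal/mol on the way from the gas phase into a conductor-like polarizable continuum model of acetonitrile, at B3LYP-D3(BJ)/def2-SVP, in electronic energy. With the second model for that solvent, the barrier, counted from the reactant at its lowest located minimum, falls by 2.1 kcal/mol on the way from the gas phase into the SMD (solvation model based on density) continuum model of acetonitrile, at B3LYP-D3(BJ)/def2-SVP, in electronic energy. Moving to the other solvent, the barrier, counted from the reactant at its lowest located minimum, falls by 1.4 kcal/mol on the way from the gas phase into a conductor-like polarizable continuum model of toluene, at B3LYP-D3(BJ)/def2-SVP, in electronic energy. With its second model, the barrier, counted from the reactant at its lowest located minimum, moves by 0.6 kcal/mol on the way from the gas phase into the SMD (solvation model based on density) continuum model of toluene, at B3LYP-D3(BJ)/def2-SVP, in electronic energy: the two values count as about the same.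

That leaves the end of the path, with boron on C1 and the terminal double bond in place. The path has a reaction energy of 5.8 kcal/mol at B3LYP-D3(BJ)/def2-SVP in the gas phase, in electronic energy, between the minima at the two ends of the path. The step has a reaction energy of 4.1 kcal/mol at ωB97M-V/def2-TZVP//B3LYP-D3(BJ)/def2-SVP in the gas phase, in electronic energy, between the minima at the two ends of the path.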